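What barrier does each level of theory give for the step `O=[c:3]1[o:5][c:4](-c2ccc(Br)cc2)[n:9][n:2]1C1CC1>>O=[C:3]=[O:5].Brc1ccc([C:4]#[N+:9][N-:2]C2CC2)cc1` on a single set of optimised structures?

Two bonds have to break, C4-O5 and N2-C3, and none is drawn as forming. The reactant is a five-membered ring that runs C3, O5, C4, N9, N2 and back to C3. C3 carries the carbonyl oxygen, C4 the bromophenyl group and N2 the cyclopropyl group. Cutting both ring bonds gives two molecules. C3 leaves with O5 and the carbonyl oxygen, and C3-O5 rises to a double bond. C4, N9 and N2 stay joined as an open chain, with the bromophenyl group at one end and the cyclopropyl group at the other. In that product C4-N9 is drawn as a triple bond, N9 carries a positive formal charge and N2 a negative one.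

The step drawn here, read from left to right, is a loss of carbon dioxide from a 1,3,4-oxadiazol-2(3H)-one to a nitrile imine.

The saddle point and the minima on both sides were optimised at B3LYP-D3(BJ)/def2-SVP, and every other level here is a single point on those structures. Two questions are open. How high does the saddle point stand above the reactant? And what does each further level give for the same structures?

Unless something else is named, an energy here is an electronic energy at B3LYP-D3(BJ)/def2-SVP in the gas phase and a barrier is counted from the reactant at its lowest located minimum.

The calculation finds a 55.5 kcal/mol barrier above the reactant at its lowest located minimum, in electronic energy at B3LYP-D3(BJ)/def2-SVP in the gas phase. Across the whole step lies a reaction energy of 48.1 kcal/mol between the separate, relaxed molecules of the two sides, in electronic energy at B3LYP-D3(BJ)/def2-SVP in the gas phase.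

Take the dispersion term away, and the basis set stays unchanged. What does the saddle point come to there?

Single points on the same geometries give a 55.4 kcal/mol barrier above the reactant at its lowest located minimum, in electronic energy at B3LYP/def2-SVP//B3LYP-D3(BJ)/def2-SVP in the gas phase. Across the step those geometries have a reaction energy of 43.0 kcal/mol between the separate, relaxed molecules of the two sides, in electronic energy at B3LYP/def2-SVP//B3LYP-D3(BJ)/def2-SVP in the gas phase. At B3LYP-D3(BJ)/def2-SVP, in electronic energy, the D3(BJ) dispersion term moves the barrier, counted from the reactant at its lowest located minimum, by 0.1 kcal/mol: the two values count as about the same.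

Next a different basis set enters. The same structures now carry a 56.4 kcal/mol barrier above the reactant at its lowest located minimum, in electronic energy at B3LYP-D3(BJ)/6-31G(d)//B3LYP-D3(BJ)/def2-SVP in the gas phase. Between the two sides of the step stands a reaction energy of 48.5 kcal/mol between the separate, relaxed molecules of the two sides, in electronic energy at B3LYP-D3(BJ)/6-31G(d)//B3LYP-D3(BJ)/def2-SVP in the gas phase. Set against B3LYP-D3(BJ)/def2-SVP, B3LYP-D3(BJ)/6-31G(d)//B3LYP-D3(BJ)/def2-SVP moves the barrier, counted from the reactant at its lowest located minimum, by 0.9 kcal/mol: the two values count as about the same; both barriers are in electronic energy in the gas phase.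

The remaining level differs from the geometry's own in both functional and basis set. Its single points on the same geometries yield a 60.1 kcal/mol barrier above the reactant at its lowest located minimum, in electronic energy at PBE0-D3(BJ)/def2-TZVP//B3LYP-D3(BJ)/def2-SVP in the gas phase. For the whole step they yield a reaction energy of 50.2 kcal/mol between the separate, relaxed molecules of the two sides, in electronic energy at PBE0-D3(BJ)/def2-TZVP//B3LYP-D3(BJ)/def2-SVP in the gas phase. Set against B3LYP-D3(BJ)/def2-SVP, PBE0-D3(BJ)/def2-TZVP//B3LYP-D3(BJ)/def2-SVP raises the barrier, counted from the reactant at its lowest located minimum, by 4.6 kcal/mol; both barriers are in electronic energy in the gas phase.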